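Which bonds have to be made and which broken, among the labelled atoms of `COc1ccc([C:5]#[N+:9][O-:1])cc1.CS[CH:3]=[CH2:6]>>COc1ccc([C:5]2=[N:9][O:1][CH2:6][C@H:3]2SC)cc1`?

As drawn, from left to right, this step is a 1,3-dipolar cycloaddition of a nitrile oxide to an alkene.

Two new bonds stand on the product side, C5-C3 and O1-C6. No bond is lost outright. In the drawing, C3-C6 drops to a single bond, and C5-N9 is a triple bond on the left and a double bond on the right.

What are the two molecules on the left? One is a nitrile oxide: C5 is bonded to a para-methoxyphenyl ring and, by the triple bond, to N9. N9 carries a formal positive charge, and its other neighbour, O1, carries a formal negative charge. The other molecule is methyl vinyl sulfide. C3 and C6 are its two alkene carbons: C3 bears one hydrogen and the methylthio group, and C6 is a methylene end with two hydrogens.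

What is the molecule on the right? It is a neutral isoxazoline, whose five-membered ring runs through C5, N9, O1, C6 and C3. The formal charges of N9 and O1 are gone.

Which end of the alkene meets which end of the nitrile oxide? As drawn, the sulfur-bearing C3 is the carbon bonded to C5, so the methylthio group stands on the ring carbon next to the one that bears the aryl ring. The methylene carbon C6 is the one bonded to O1. C3 now has four different neighbours, hydrogen, sulfur, C5 and C6, and the product is drawn with one configuration at this stereocentre.

Both levels are run on one set of geometries, from B3LYP-D3(BJ)/def2-SVP; reaction energies are differences between the separate, relaxed molecules of the two sides; the comparison is of electronic energies in the gas phase. The reaction energy of this step is -33.8 kcal/mol at B3LYP/def2-SVP, -42.6 kcal/mol at B3LYP-D3(BJ)/def2-SVP; that is a shift of -8.8 kcal/mol. In this class, with 1,539 steps counted, the shift has a median of -7.3 kcal/mol, eight of ten from -8.8 kcal/mol to -5.9 kcal/mol; this step is among those counted and lies at the lower end of that span. As to a further step of the class, the class's rule gives its reaction energy at B3LYP-D3(BJ)/def2-SVP as the one at B3LYP/def2-SVP less 7.3 kcal/mol, with a margin of 1.5 kcal/mol, as far as that span reaches from the median; it is the shift's spread that the margin measures: how near either level comes to the true value is another matter. For this step the rule yields -33.8 kcal/mol less 7.3 kcal/mol, that is -41.1 kcal/mol; at B3LYP-D3(BJ)/def2-SVP the calculation gives -42.6 kcal/mol; 1.5 kcal/mol apart, inside the margin.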